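A: On seeing `[H]/N=N/C(N)NC(N)N`, the forecaster thought of two hydrogens with complementary roles. The reaction is `[H]/[N:9]=[N:2]/[CH:5](N)[NH:1][CH:4](N)N>>[H]/[N:9]=[N:2]/[C-:5](N)[NH+:1]=[C:4](N)N.[H][H]`. As drawn, C5-H5 breaks, C4-H4 breaks, and H5-H4 forms, so dihydrogen leaves across the carbon-nitrogen-carbon unit.

B: Which hydrogen was given which role?

A: The forecaster reasoned that H4 would be hydridic, since C4 carries two amino groups whose lone pairs should push it out. The forecaster argued that H5 would be the acidic partner, since C5 stands next to the azo group. It reasoned that the negative charge left on C5 should spread onto N2 and N9 (mistakenly for N2, since resonance carries the charge past this middle atom to N9), and that the positive end should be shared among the nitrogens on C4.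

B: And the cost?

A: The forecaster judged that two strong bonds would have to break with only partial compensation at the saddle point. It thought that the substituents should ease the climb below what a plain alkane would need, yet it expected the extrusion to stay costly.

B: What about the geometry at the saddle point?

A: The forecaster pictured an asymmetric arrangement, in which C4-H4 would be clearly stretched. The forecaster expected the contact between the two hydrogens to be close to its final length. With the breaking bonds partly gone, it concluded that the saddle point should lie centrally on the path.

B: Then the calculation. What shape has the path?

A: The reacting atoms form a ring of five atoms at the transition state, and the path has a single stage.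

B: The distances?

A: The calculation starts from a C5-H5 distance of 1.12 Å at the reactant end of the path and a C4-H4 distance of 1.12 Å. At the saddle point it gives H5-H4 at 0.99 Å and C5-H5 at 1.50 Å and C4-H4 at 1.70 Å at the transition state. The free molecule ends with an H5-H4 distance of 0.77 Å at the product end of the path.

B: How do the two carbon-hydrogen bonds compare there?

A: C4-H4 at the transition state, 1.70 Å, is longer than C5-H5, 1.50 Å. For what comes next, the charges are IAO charges and the bond orders are of Wiberg's kind, in the IAO basis, at B3LYP-D3(BJ)/def2-SVP. By these, the bond order of C5-H5 at the transition state, 0.41, is larger than that of C4-H4, 0.32, and the calculation gives an H5-H4 bond order of 0.50 at the transition state.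

B: Does H4 carry charge?

A: The calculation puts 0.07 e on H4 at the reactant end of the path, and then -0.14 e on H4 at the transition state. Its partner has 0.04 e on H5, and the carbon that H4 leaves has 0.31 e on C4.

B: How far along is the whole change?

A: The three forming and breaking bonds have made 57% of their change in bond order on average, and the calculation gives a synchronicity of 0.93 at the transition state.

B: Now the energies. What is the convention?

A: Here barriers are counted from the minimum at the reactant end of the path; unless something else is named they are given in electronic energy, in the gas phase, at ωB97M-V/def2-TZVP//B3LYP-D3(BJ)/def2-SVP. The calculation gives a 60.7 kcal/mol barrier in electronic energy above the minimum at the reactant end of the path at ωB97M-V/def2-TZVP//B3LYP-D3(BJ)/def2-SVP in the gas phase. Across the step it gives a reaction energy of 40.6 kcal/mol in electronic energy between the minima at the two ends of the path at ωB97M-V/def2-TZVP//B3LYP-D3(BJ)/def2-SVP in the gas phase.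

B: Item by item, then. The barrier?

A: On the barrier: the blind forecast of 50.0 kcal/mol for the barrier in electronic energy above the minimum at the reactant end of the path at ωB97M-V/def2-TZVP//B3LYP-D3(BJ)/def2-SVP in the gas phase came out 10.7 kcal/mol too low.

B: The place of the saddle point?

A: On its position: the blind forecast that the transition state would be central holds: this is a central transition state.

B: The two distances?

A: On the new bond: the blind forecast of 0.98 Å for H5-H4 at the transition state came out 0.01 Å too short, which counts as a hit. On the bond from C4 to its hydrogen: the forecast of 1.52 Å for C4-H4 came out 0.18 Å too short.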